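`CC[N:1]=[N+:6]=[N-:8].COC(=O)C[C:2]#[C:9]C>>CC[n:1]1[n:6][n:8][c:2](CC(=O)OC)[c:9]1C`

`C[N:1]=[N+:6]=[N-:8].COC(=O)C[C:2]#[C:9]C>>COC(=O)C[c:2]1[n:8][n:6][n:1](C)[c:9]1C`

Read from left to right, both reactions drawn here are of one class: each is a 1,3-dipolar cycloaddition of an azide to an alkyne.

The ethyl member and the methyl member start from one and the same alkyne, and the same bonds change in each. This alkyne has its triple bond between C2 and C9. C9 carries a methyl group; C2 carries a methylene group, and that methylene is joined to the carbonyl carbon of a methyl ester. The other partner is an azide, a chain of three nitrogens, N1, N6 and N8, with a positive formal charge on N6 and a negative one on N8. Two new bonds form: N1-C9 and N8-C2. No bond breaks outright. C9-C2 goes from a triple bond to a ring bond, and N1-N6 and N6-N8 become ring bonds as well. The one group that differs stands on N1: the ethyl member uses ethyl azide, the methyl member methyl azide. N1 gains a bond, so the changed group is attached directly to an atom of a forming bond. Each product is a triazole, a five-membered ring of N1, N6, N8, C2 and C9. The changed group stays on N1, the methyl group on C9 and the ester arm on C2, and N6 and N8 carry no substituent.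

The two barriers have the same kind of zero: the separated molecules; the barriers are given in electronic energy, in the gas phase; two barriers that lie 1.0 kcal/mol or less apart count as too close to call; one set of geometries, from B3LYP-D3(BJ)/def2-SVP, serves both levels.

At B3LYP/def2-SVP, the ethyl member has a barrier of 21.3 kcal/mol and the methyl member one of 19.6 kcal/mol; between the two lies a gap of 1.7 kcal/mol, the methyl member being the lower.

At B3LYP-D3(BJ)/def2-SVP one finds a barrier of 14.4 kcal/mol for the ethyl member and of 13.6 kcal/mol for the methyl member; the gap, 0.8 kcal/mol, is too close to call.

From B3LYP/def2-SVP to B3LYP-D3(BJ)/def2-SVP the ethyl member's barrier moves by -6.9 kcal/mol and the methyl member's by -6.0 kcal/mol; the methyl member's barrier less the ethyl member's makes a gap of -1.7 kcal/mol before the change and of -0.8 kcal/mol after, a move of 0.9 kcal/mol.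

Taking the counted pairs of the class together, 420 pairs of 327 reactions, 6.4 kcal/mol is the median size of a barrier's move and 0.6 kcal/mol that of a gap's; eight of ten gaps move by 1.4 kcal/mol or less; counted over the 213 pairs whose gap is called at B3LYP/def2-SVP: the same order at B3LYP-D3(BJ)/def2-SVP in 163, the other order in 7, too close to call in 43; the count takes in this pair too.

As for a further pair of this class, the estimate of the gap at B3LYP-D3(BJ)/def2-SVP is the gap at B3LYP/def2-SVP, to within 1.4 kcal/mol in eight cases of ten; a single barrier is another matter: its median move, 6.4 kcal/mol, is at least twice the gap's, 0.6 kcal/mol; these numbers are on the change of level alone, not on how true either level is.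

With 0.9 kcal/mol, the move of this pair's gap lies within the allowance of 1.4 kcal/mol; the pair's order, called at B3LYP/def2-SVP, comes too close to call at B3LYP-D3(BJ)/def2-SVP.

How often such an estimate holds was counted on some computed cases of the class; for further cases it may hold less often.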